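Question: for the rearrangement `CO[C:8]([O:6][C@@H:3](C(=O)C(F)(F)F)[CH:9]=[CH2:2])=[CH2:4]>>CO[C:8](=[O:6])[CH2:4][CH2:2]/[CH:9]=[CH:3]/C(=O)C(F)(F)F`, how high is the barrier at each of three levels of theory when all three use the same set of optimised geometries?

Start from the reactant `CO[C:8]([O:6][C@@H:3](C(=O)C(F)(F)F)[CH:9]=[CH2:2])=[CH2:4]`. C3 is a stereocentre that carries four different things: the oxygen O6, a hydrogen, the vinyl group made of C9 and C2, and a ketone carbonyl whose other side bears the trifluoromethyl group. O6 links C3 to C8. C8 in turn holds a methoxy group and is doubly bonded to the methylene end C4. Counting along the chain C4, C8, O6, C3, C9, C2 gives six atoms with a double bond at either end and the single bond O6-C3 in the middle.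

In the product `CO[C:8](=[O:6])[CH2:4][CH2:2]/[CH:9]=[CH:3]/C(=O)C(F)(F)F` the two methylene ends are joined. C4-C2 forms and O6-C3 breaks. C8-O6 rises to a double bond, which turns C8 into the carbonyl carbon of a methyl ester, and C4-C8 drops to a single bond. C3-C9 rises to a double bond that now stands next to the trifluoromethyl ketone, and C9-C2 drops to a single bond.

At the saddle point the reacting atoms form a ring of six atoms in a chair shape. The saddle point and the minima on both sides were optimised at B3LYP-D3(BJ)/def2-SVP in the gas phase; the other levels are single points on those geometries.

What does the climb to this chair cost, and what does each level make of it? A convention comes ahead of the numbers: energies are given in electronic energy at B3LYP-D3(BJ)/def2-SVP in the gas phase, unless something else is named, and a barrier is counted from the reactant at its lowest located minimum. Taking the geometry's own level and then the two single-point levels, on the geometries optimised at B3LYP-D3(BJ)/def2-SVP, the saddle point's and those of the minima on both sides, the barrier in electronic energy above the reactant at its lowest located minimum in the gas phase comes to 17.0 kcal/mol at B3LYP-D3(BJ)/def2-SVP, 23.8 kcal/mol at M06-2X/def2-TZVP and 19.8 kcal/mol at PBE0-D3(BJ)/def2-SVP.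

How does the energy of the ester product stand against the reactant? For the geometry's own level the calculation gives a reaction energy of -42.5 kcal/mol in electronic energy between the separate, relaxed molecules of the two sides at B3LYP-D3(BJ)/def2-SVP in the gas phase. The second level yields a reaction energy of -40.4 kcal/mol in electronic energy between the separate, relaxed molecules of the two sides at M06-2X/def2-TZVP//B3LYP-D3(BJ)/def2-SVP in the gas phase. The third level yields a reaction energy of -44.5 kcal/mol in electronic energy between the separate, relaxed molecules of the two sides at PBE0-D3(BJ)/def2-SVP//B3LYP-D3(BJ)/def2-SVP in the gas phase.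

By how much does each single-point barrier differ from that of the geometry's own level? Set against B3LYP-D3(BJ)/def2-SVP, M06-2X/def2-TZVP//B3LYP-D3(BJ)/def2-SVP raises the barrier, counted from the reactant at its lowest located minimum, by 6.8 kcal/mol, both in electronic energy in the gas phase. Set against B3LYP-D3(BJ)/def2-SVP, PBE0-D3(BJ)/def2-SVP//B3LYP-D3(BJ)/def2-SVP raises the barrier, counted from the reactant at its lowest located minimum, by 2.8 kcal/mol, both in electronic energy in the gas phase.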